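`C[N:7]=[C:3]=Nc1ccc(Cl)cc1.C[C:1](=[O:2])[OH:9]>>C[NH:7]/[C:3](=N/c1ccc(Cl)cc1)[O:2][C:1](C)=[O:9]`

`C[N:7]=[C:3]=Nc1ccccc1F.C[C:1](=[O:2])[OH:9]>>C[NH:7]/[C:3](=N/c1ccccc1F)[O:2][C:1](C)=[O:9]`

The pair shown is made of two reactions of a single class: each time, from left to right as drawn, an addition of a carboxylic acid to a carbodiimide over a ring of six, giving the O-acylisourea.

Acetic acid stands on the left-hand side of both the 4-chlorophenyl member and the 2-fluorophenyl member, with the same labels: C1 is its carbonyl carbon, O2 its carbonyl oxygen, O9 its hydroxyl oxygen and H9 the hydrogen on O9. Beside it stands a carbodiimide, whose central carbon C3 is double-bonded to N7, the nitrogen bearing the methyl group, and to a second nitrogen bearing an aryl ring. The right-hand side of each member is a single molecule, in which the acetyl group is joined through O2 to C3, and N7 carries the former H9.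

Two bonds are new on that side: N7-H9 forms, and C3-O2 forms. O9-H9 breaks. C1-O9 rises to a double bond, O2-C1 drops to a single bond, and N7-C3 drops to a single bond.

The one group that is changed is the aryl ring, 4-chlorophenyl in one member and 2-fluorophenyl in the other. It stands on no atom whose bonds change. On both sides it is bonded to the nitrogen next to C3, so that one nitrogen lies between the ring and C3. The chlorine stands on the ring carbon opposite the one bonded to that nitrogen, the fluorine on a ring carbon adjacent to it.

A reaction energy is, for both members, the difference between the separate, relaxed molecules of the two sides, left-hand side subtracted from right-hand side; the four reaction energies are electronic energies, computed for the gas phase; the structures of reactants and products were optimised once, at B3LYP-D3(BJ)/def2-SVP, and both levels use them; which member has the lower, that is the more negative, reaction energy is said only for differences above 1.0 kcal/mol.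

At B3LYP-D3(BJ)/def2-SVP, -21.4 kcal/mol is computed as the reaction energy of the 4-chlorophenyl member, -22.3 kcal/mol as that of the 2-fluorophenyl member: too close to call, the difference being 0.9 kcal/mol.

The 4-chlorophenyl member has a reaction energy of -19.2 kcal/mol at ωB97M-V/def2-TZVP, the 2-fluorophenyl member one of -20.7 kcal/mol, so that the 2-fluorophenyl member lies 1.5 kcal/mol lower.

The difference, the 2-fluorophenyl member's reaction energy less the 4-chlorophenyl member's, is itself a reaction energy: that of a formal exchange, the 2-fluorophenyl member's reaction run forwards and the 4-chlorophenyl member's run backwards.

As the level changes, the 4-chlorophenyl member's reaction energy shifts by +2.2 kcal/mol, the 2-fluorophenyl member's by +1.6 kcal/mol; that takes the difference from -0.9 kcal/mol to -1.5 kcal/mol: a change of 0.6 kcal/mol.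

Within the class (38 counted pairs from 38 reactions), signs aside, the median is 2.2 kcal/mol for a reaction energy's shift and 0.2 kcal/mol for a difference's change, and 0.7 kcal/mol bounds the change in eight pairs out of ten; for the 11 pairs that can be ranked at B3LYP-D3(BJ)/def2-SVP, the ranking at ωB97M-V/def2-TZVP is the same in 9, reversed in none and too close to call in 2; this pair is one of the pairs counted for the class.

If a further pair from the class is to be judged, take the difference at ωB97M-V/def2-TZVP to be its value at B3LYP-D3(BJ)/def2-SVP: within 0.7 kcal/mol of that value eight times out of ten; in 9 of the 11 ranked pairs the lower member stays the same; single reaction energies are shifted at least twice as much, 2.2 kcal/mol against 0.2 kcal/mol in the median; the counts compare one setting with the other and give no verdict on either level.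

Held against that rule, this pair's difference changes by 0.6 kcal/mol, within the rule's 0.7 kcal/mol; and a ranking is possible at ωB97M-V/def2-TZVP (the 2-fluorophenyl member lower) but not at B3LYP-D3(BJ)/def2-SVP.

How often such an estimate holds was counted on some computed cases of the class; for further cases it may hold less often.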